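I start with what is drawn: `F[C:4]1=[CH:1][CH2:6][S:2][CH:7]=[CH:3]1>>F/[C:4]([CH:1]=[CH2:6])=[CH:3]/[CH:7]=[S:2]`. The left side is a ring of six atoms with one sulfur in it. S2 has two neighbours in the ring, the methylene carbon C6 and C7, which carries one hydrogen. The fluorine stands on C4. C4 is bonded to C1 and C3, and it touches neither S2 nor C6. C1 carries one hydrogen and sits next to C6. C3 carries one hydrogen and sits next to C7. That places the fluorine two ring bonds away from C6 and three ring bonds away from S2 by either route that avoids the other end.

Now the right side. The ring is gone, and I see an open chain with a methylene end at C6 and sulfur at the other end. One bond breaks: S2-C6. Then I walk along the chain. S2-C7 rises to a double bond. C6-C1 rises to a double bond. C4-C3 rises to a double bond. C1-C4 drops to a single bond. C3-C7 drops to a single bond. As drawn, from left to right, this step is a six-electron ring opening of a 2H-thiopyran, in which the bond from sulfur to the saturated ring carbon breaks, to an open-chain thiocarbonyl compound with a cis middle double bond.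

The saddle point and the minima on both sides are optimised at B3LYP-D3(BJ)/def2-SVP. I have three questions. How high is the barrier on those structures? What does the step cost from end to end? What happens to both numbers at the other two levels?

The setting, unless another is named: electronic energy, B3LYP-D3(BJ)/def2-SVP, the gas phase, with a barrier measured from the reactant at its lowest located minimum. For this ring opening the calculation gives a barrier that comes to 20.9 kcal/mol in electronic energy above the reactant at its lowest located minimum at B3LYP-D3(BJ)/def2-SVP in the gas phase. Between the two ends lies a reaction energy of 11.2 kcal/mol in electronic energy between the reactant and the product, each at its lowest located minimum at B3LYP-D3(BJ)/def2-SVP in the gas phase.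

I stay with the B3LYP name and take the single point next. The ring opening now has a barrier that comes to 20.5 kcal/mol in electronic energy above the reactant at its lowest located minimum at B3LYP/6-31G(d)//B3LYP-D3(BJ)/def2-SVP in the gas phase. The two ends are separated by a reaction energy of 7.7 kcal/mol in electronic energy between the reactant and the product, each at its lowest located minimum at B3LYP/6-31G(d)//B3LYP-D3(BJ)/def2-SVP in the gas phase. From B3LYP-D3(BJ)/def2-SVP to B3LYP/6-31G(d)//B3LYP-D3(BJ)/def2-SVP the barrier, counted from the reactant at its lowest located minimum, moves by 0.4 kcal/mol: the two values count as about the same; both barriers are in electronic energy in the gas phase.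

I move on to the remaining name, again as a single point on the same optimised structures. The ring opening here has a barrier that comes to 26.8 kcal/mol in electronic energy above the reactant at its lowest located minimum at ωB97X-D/def2-SVP//B3LYP-D3(BJ)/def2-SVP in the gas phase. The two ends are separated by a reaction energy of 15.5 kcal/mol in electronic energy between the reactant and the product, each at its lowest located minimum at ωB97X-D/def2-SVP//B3LYP-D3(BJ)/def2-SVP in the gas phase. From B3LYP-D3(BJ)/def2-SVP to ωB97X-D/def2-SVP//B3LYP-D3(BJ)/def2-SVP the barrier, counted from the reactant at its lowest located minimum, rises by 5.9 kcal/mol; both barriers are in electronic energy in the gas phase.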